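The bonds to be made and broken are read off this drawing by their atom labels: `C/[N+:8]([CH2-:5])=[CH:2]/[C:6](C)=[O:10].N#C[C:3](C#N)=[CH2:9]>>C[N:8]1[CH2:5][CH2:9][C:3](C#N)(C#N)[C@@H:2]1[C:6](C)=[O:10]`. As drawn, from left to right, this step is a 1,3-dipolar cycloaddition of an azomethine ylide to an alkene. The left side holds two molecules. The azomethine ylide `[CH2-:5]/[N+:8](C)=[CH:2]\[C:6](C)=[O:10]` is built on the three-atom chain C5, N8, C2: C5 is a methylene end with a formal negative charge, N8 bears the formal positive charge and a methyl group, and C2 is doubly bonded to N8 and carries one hydrogen and an acetyl group. The alkene `[CH2:9]=[C:3](C#N)C#N` has a methylene end, C9, doubly bonded to C3, and C3 carries two cyano groups. The right side holds one molecule, `C[C:6](=[O:10])[C@@H:2]1[N:8](C)[CH2:5][CH2:9][C:3]1(C#N)C#N`, a neutral compound with a saturated five-membered ring of one nitrogen and four carbons. Two bonds form. C2-C3 joins the acetyl-bearing carbon of the ylide to the carbon of the alkene that carries the two cyano groups. C5-C9 joins the two methylene ends. The drawing breaks no connection between atoms; what is lost is double-bond character. C3-C9 drops to a single bond, and the double bond between the nitrogen and the acetyl-bearing carbon of the ylide is a single bond on the right side. Both formal charges are gone from the product, and C2 is drawn there as a stereocentre of one defined configuration.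

In this class two molecules become one; both reaction energies are differences between the separate, relaxed molecules of the two sides, product side less reactant side; everything here is at B3LYP-D3(BJ)/def2-SVP in the gas phase, the geometries and harmonic frequencies too; 298.15 K, every species an ideal gas at 1 atm. For this step the calculation gives a reaction energy of -46.9 kcal/mol in electronic energy and of -29.6 kcal/mol in free energy: its correction is +17.3 kcal/mol. Two molecules end as one, so free motion has turned into vibration: the entropy term alone comes to +14.2 kcal/mol; beside the entropy term stands +3.1 kcal/mol of zero-point energy and thermal enthalpy. Across all classes, over 22,021 computed steps in which two molecules become one (none larger than 28 non-hydrogen atoms), the middle one of the corrections is +18.1 kcal/mol; four in five stay between +16.1 kcal/mol and +19.7 kcal/mol; for a similar step of a class not counted here: add 18.1 kcal/mol to its electronic reaction energy; margin 2.0 kcal/mol. That margin comes from the classes counted, most of them cycloadditions, and does not hold for every class: many steps that join two molecules add only about 15 kcal/mol. Narrowed to this class (449 counted steps) the median correction is +18.7 kcal/mol and four in five fall between +17.6 kcal/mol and +19.7 kcal/mol; this step lies under that range. The class's rule gives a further step's reaction energy in free energy as its electronic reaction energy plus 18.7 kcal/mol, give or take 1.1 kcal/mol, that range's farthest reach from its median; the margins told here describe the correction's spread, not the reaction energy's accuracy. Worked on this step, the rule by the count of molecules gives -28.8 kcal/mol; computed: -29.6 kcal/mol; 0.8 kcal/mol apart, inside the count's margin of 2.0 kcal/mol. Worked with the class's median, -46.9 kcal/mol plus 18.7 kcal/mol comes to -28.2 kcal/mol, 1.4 kcal/mol from the computed -29.6 kcal/mol, outside the class's margin of 1.1 kcal/mol; here the coarser rule comes nearer.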